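Look at what stands on the reacting atoms in `Br[c:1]1[cH:3][cH:8]o[cH:6]1.CC1(C)CC(C)(C)[C:4]1=[S:5]>>CC1(C)CC(C)(C)[C:4]12[C@@H:6]1O[C@@H:8]([CH:3]=[C:1]1Br)[S:5]2`. In the furan ring, C6 and C8 are the two carbons bonded to the ring oxygen, and each carries one hydrogen. C1 carries the bromine and is bonded to C6, so the bromine stands right next to one reacting carbon. The neighbour of C8 on the carbon side is C3, which carries a hydrogen. In the thiocarbonyl partner, C4 belongs to a four-membered carbon ring, and both of its ring neighbours carry two methyl groups. S5 is doubly bonded to C4 and has no other substituent.

Two bonds form, C6-C4 and C8-S5. C4-S5 drops to a single bond, and so do C6-C1 and C3-C8 of the furan ring, while C1-C3 rises to a double bond. As drawn, from left to right, this step is a hetero-Diels-Alder reaction of a diene with a thiocarbonyl compound.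

A chemist looking at this drawing wants two figures. How high is the barrier between the two molecules and the product? Does the product side end up below the starting side? And how far do those figures differ from one level to another?

The saddle point and the minima on both sides were optimised at B3LYP-D3(BJ)/def2-SVP, and each other level here is a single point on those structures. What follows is electronic energy at B3LYP-D3(BJ)/def2-SVP in the gas phase, with each barrier counted from the separated molecules, wherever nothing else is named. For the step drawn above, the calculation gives a 14.9 kcal/mol barrier at B3LYP-D3(BJ)/def2-SVP in the gas phase, in electronic energy, above the separated molecules. The reaction itself comes out with a -4.5 kcal/mol reaction energy at B3LYP-D3(BJ)/def2-SVP in the gas phase, in electronic energy, between the separate, relaxed molecules of the two sides.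

Next in line is a single point with a second method, which gives a 16.9 kcal/mol barrier at M06-2X/6-31G(d)//B3LYP-D3(BJ)/def2-SVP in the gas phase, in electronic energy, above the separated molecules. For the reaction it returns a -6.7 kcal/mol reaction energy at M06-2X/6-31G(d)//B3LYP-D3(BJ)/def2-SVP in the gas phase, in electronic energy, between the separate, relaxed molecules of the two sides. Set against the starting level, going from B3LYP-D3(BJ)/def2-SVP to M06-2X/6-31G(d)//B3LYP-D3(BJ)/def2-SVP, in electronic energy in the gas phase, raises the barrier, counted from the separated molecules, by 2.0 kcal/mol.

Now stay with that method and change the basis set: the same saddle point now carries a 19.7 kcal/mol barrier at M06-2X/def2-TZVP//B3LYP-D3(BJ)/def2-SVP in the gas phase, in electronic energy, above the separated molecules. The two sides of the equation stand at a -3.6 kcal/mol reaction energy at M06-2X/def2-TZVP//B3LYP-D3(BJ)/def2-SVP in the gas phase, in electronic energy, between the separate, relaxed molecules of the two sides. Measured the same way, going from B3LYP-D3(BJ)/def2-SVP to M06-2X/def2-TZVP//B3LYP-D3(BJ)/def2-SVP, in electronic energy in the gas phase, raises the barrier, counted from the separated molecules, by 4.8 kcal/mol.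

The last method to try is again a single point, and here the saddle point has an 18.7 kcal/mol barrier at ωB97X-D/def2-SVP//B3LYP-D3(BJ)/def2-SVP in the gas phase, in electronic energy, above the separated molecules. The reaction has a -6.9 kcal/mol reaction energy at ωB97X-D/def2-SVP//B3LYP-D3(BJ)/def2-SVP in the gas phase, in electronic energy, between the separate, relaxed molecules of the two sides. Against the starting level once more, going from B3LYP-D3(BJ)/def2-SVP to ωB97X-D/def2-SVP//B3LYP-D3(BJ)/def2-SVP, in electronic energy in the gas phase, raises the barrier, counted from the separated molecules, by 3.8 kcal/mol.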